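The forecaster saw the two drawn structures, the list of bonds that change, the level of theory and the medium; it saw no number of the calculation. The reactant is `C[C:1](N)([CH:6]=[C:7]=N)[CH2:4]O`, the product `[H]/N=[C:7](/[CH:6]=[C:1](\C)N)[CH2:4]O`. As drawn, C1 in the reactant is a carbon with four single bonds: to a methyl group, to an amino group, to the hydroxymethyl carbon C4 and to C6. C6 is doubly bonded to C7, and C7 is doubly bonded to a terminal nitrogen. Between reactant and product C4-C1 breaks and C4-C7 forms. In the drawing C7-C6 drops to a single bond and C1-C6 rises to a double bond. The atoms C1, C6, C7 and C4 make up the four-membered ring of the transition state.

The forecaster reasoned that the amino group on C1 would stabilise whatever positive or radical character arises there as the bond to C4 loosens. It thought that C7 would welcome a nucleophilic carbon. The forecaster judged that these two aids should bring the barrier below the cost of a plain homolysis. It reasoned also that a saturated carbon shifting with its bonding pair across three atoms would be an intrinsically demanding process, so that the barrier should exceed that of an ordinary pericyclic step. For the geometry, the forecaster pictured C4 bridging both termini through stretched partial bonds of almost equal length, and it expected the forming bond to be the slightly longer of the two. The forecaster concluded that breaking and making would be about equally advanced, so that the transition state should be central.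

Now the calculation, geometry before energy. The saddle point shows C4-C1 at 2.49 Å and C4-C7 at 2.22 Å at the transition state. The forming bond is thus the shorter, so the guess that it would be slightly the longer does not hold. For what comes next, by bond order is meant the Wiberg bond order in the IAO basis, by charge the IAO charge, at B3LYP-D3(BJ)/def2-SVP on the data set's geometries. The migrating carbon keeps a bond order of 0.25 for C4-C1 at the transition state and has a bond order of 0.37 for C4-C7. On how much of its change each has made: C4-C1 stands at 74% of its change in bond order, and C4-C7 stands at 38% of its change in bond order. Breaking is thus ahead of making, whereas the forecaster had expected them to be about equally advanced. On the average of both: the two forming and breaking bonds have made 56% of their change in bond order on average. The three-carbon backbone has a bond order of 1.54 for C7-C6 and a bond order of 1.15 for C1-C6. The charges come out as -0.24 e on C4, 0.18 e on C7 and 0.24 e on C1.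

The remaining question is how high the saddle point lies. As a convention, barriers are counted from the reactant as the data set optimised it on its own; unless something else is named they are given in electronic energy, in the gas phase, at B3LYP-D3/TZVP. The saddle point and the energies, at B3LYP-D3/TZVP, come from the RGD1 data set, which assigned the saddle point to this reaction with a trained classifier and reports no path followed from it at a DFT level; ours, on the data set's geometries, are the bond orders and charges, at B3LYP-D3(BJ)/def2-SVP. The data set lists this step in the opposite direction: the side told here as the reactant is the one that it lists as the product, and the barrier told here is counted from the data set's own energies of the saddle point and of that side. The calculation gives a barrier in electronic energy at B3LYP-D3/TZVP in the gas phase (above the reactant as the data set optimised it on its own) that comes to 65.6 kcal/mol. For the balance of the two sides it gives a -11.8 kcal/mol reaction energy in electronic energy at B3LYP-D3/TZVP in the gas phase (between the molecules of the two sides, each as the data set optimised it on its own). The way back has a 77.4 kcal/mol reverse barrier in electronic energy at B3LYP-D3/TZVP in the gas phase (above the product as the data set optimised it on its own).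

The verdicts can be taken item by item. On the breaking bond: the blind forecast of 2.18 Å for C4-C1 at the transition state is 0.31 Å shorter than the calculated value. On the forming bond: the forecast of 2.25 Å for C4-C7 is 0.03 Å longer than the calculated value and counts as a hit. On the position of the saddle point: the blind forecast that the transition state would be central holds: the saddle point is central. On the barrier: the blind forecast of 42.0 kcal/mol for the barrier in electronic energy at B3LYP-D3/TZVP in the gas phase (above the reactant as the data set optimised it on its own) lies 23.6 kcal/mol under the calculated value.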